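`C=[CH:7][CH:6]=O.C[CH:3](C)C`

Reacting atoms as drawn: C6 is the aldehyde carbon of `C=[CH:7][CH:6]=O`, carrying a double bond to oxygen and one hydrogen of its own, and the vinyl group sits on it through C7. C7 bears one hydrogen and a double bond to a methylene end. In `C[CH:3](C)C`, C3 is the central carbon, with three methyl groups on it and H3 as its one hydrogen. The step as a whole: `C=[CH:7][CH:6]=O.C[CH:3](C)C>>C[C:3](C)(C)[CH:6]=O.C=[CH2:7]`. A carbon-carbon bond forms, a carbon-hydrogen bond forms, a carbon-carbon bond breaks and a carbon-hydrogen bond breaks: this pattern the step shares with the other members of its class, steps that start from two molecules, all from a public data set, all recomputed at one level. Membership goes by the changing bonds and by which of them share an atom, not by what else the molecules bear; the largest member has 10 non-hydrogen atoms.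

Of the atoms that react, C6 and C7 are neighbours in the aldehyde, and C3 and H3 are neighbours in the alkane. C3-H3 breaks in the alkane, and C6-C7 breaks in the aldehyde. Each new bond joins an atom of one molecule to an atom of the other: C3-C6 forms between two carbons, and H3-C7 forms between hydrogen and carbon. At the saddle point C3, H3, C7 and C6 form a ring of four atoms. The products are `C[C:3](C)(C)[CH:6]=O` and `C=[CH2:7]`: in `C[C:3](C)(C)[CH:6]=O`, C3 bears the aldehyde carbon C6 where H3 stood; in `C=[CH2:7]`, C7 bears the former H3 where C6 stood.

Both barriers count from the separated molecules, at B3LYP-D3(BJ)/def2-SVP in the gas phase, with geometries and harmonic frequencies of that level; in this class two molecules meet at the saddle point. A barrier with zero-point energy is the electronic barrier plus the change in the energy that vibrations retain at absolute zero. This step's barrier is 79.5 kcal/mol in electronic energy and 77.2 kcal/mol with zero-point energy: a correction of -2.3 kcal/mol. 85 steps of the class are counted: their median correction is -1.5 kcal/mol, and four of five run from -2.5 kcal/mol to -0.6 kcal/mol; this step's correction lies inside that range. For a further step of the class: its electronic barrier less 1.5 kcal/mol, margin 1.0 kcal/mol: enough in at least four of five counted steps. Tried on this step: 79.5 kcal/mol with 1.5 kcal/mol taken off comes to 78.0 kcal/mol; the calculation gives 77.2 kcal/mol: 0.8 kcal/mol off, inside the margin.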